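I start with the atoms around the reaction. Take the 4-pyridyl member, `C/[N:8]=[C:1](/[N:5]=[N+:9]=[N-:2])c1ccncc1`. C1 carries three things: the varied group, N8 by a double bond, and N5 by a single bond. N8 carries a methyl group. N5 opens the azide chain N5, N9, N2, and N2 is the terminal nitrogen with a formal negative charge. The whole step is `C/[N:8]=[C:1](\c1ccncc1)[N:5]=[N+:9]=[N-:2]>>C[n:8]1[c:1](-c2ccncc2)[n:5][n:9][n:2]1`. I commit to this reading: one new bond forms, N8-N2, and it closes the ring. C1-N5, N8-C1, N5-N9 and N9-N2 stay in place and change in order. Nothing is drawn as breaking. The product, `Cn1nnnc1-c1ccncc1`, holds a five-membered ring of one carbon and four nitrogens.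

All twelve members share this chain of atoms. What differs is the group on C1. That group stands on neither atom of the new bond. C1 is bonded to N8 and lies three bonds from N2 through the azide chain.

I sort the members by what is bonded to C1. In ten of them it is a ring carbon. Eight of those ten are phenyl rings with one group opposite C1: 4-methoxyphenyl, 4-methylphenyl, 4-fluorophenyl, 4-chlorophenyl, 4-bromophenyl, 4-acetylphenyl, 4-cyanophenyl and 4-nitrophenyl. The 3,5-difluorophenyl member has two fluorine atoms on its ring, neither of them opposite C1. The 4-pyridyl member has a ring nitrogen in that opposite place. The remaining two are tert-butyl, `C/[N:8]=[C:1](/[N:5]=[N+:9]=[N-:2])C(C)(C)C`, and trifluoromethyl, `C/[N:8]=[C:1](/[N:5]=[N+:9]=[N-:2])C(F)(F)F`. There C1 is bonded to a carbon that bears three methyl groups in one case and three fluorine atoms in the other.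

Two questions are open. How high is the barrier to closing the ring in each member? Which other quantity changes along with it?

Energies come next. The level is ωB97M-V/def2-TZVP//B3LYP-D3(BJ)/def2-SVP in the gas phase and the energies are given in electronic energy, unless something else is named; a barrier is counted from the reactant at its lowest located minimum.

I begin with the member I drew. The barrier in electronic energy above the reactant at its lowest located minimum at ωB97M-V/def2-TZVP//B3LYP-D3(BJ)/def2-SVP in the gas phase for the 4-pyridyl member, 13.9 kcal/mol, and that for the 4-nitrophenyl member, 14.0 kcal/mol, are about the same. Then I pair an acetyl group with a fluorine atom at the same ring position, and the barrier in electronic energy above the reactant at its lowest located minimum at ωB97M-V/def2-TZVP//B3LYP-D3(BJ)/def2-SVP in the gas phase for the 4-acetylphenyl member, 13.8 kcal/mol, and that for the 4-fluorophenyl member, 13.8 kcal/mol, are about the same. A methyl group and a bromine atom make the next pair, and the barrier in electronic energy above the reactant at its lowest located minimum at ωB97M-V/def2-TZVP//B3LYP-D3(BJ)/def2-SVP in the gas phase for the 4-methylphenyl member, 13.7 kcal/mol, and that for the 4-bromophenyl member, 13.8 kcal/mol, are about the same. With a cyano group and a chlorine atom, the barrier in electronic energy above the reactant at its lowest located minimum at ωB97M-V/def2-TZVP//B3LYP-D3(BJ)/def2-SVP in the gas phase for the 4-cyanophenyl member, 14.0 kcal/mol, and that for the 4-chlorophenyl member, 13.9 kcal/mol, are about the same. The ring with two fluorine atoms has a 13.9 kcal/mol barrier in electronic energy above the reactant at its lowest located minimum at ωB97M-V/def2-TZVP//B3LYP-D3(BJ)/def2-SVP in the gas phase for the 3,5-difluorophenyl member. Now the trifluoromethyl group, set beside the methoxy group on its ring: the barrier in electronic energy above the reactant at its lowest located minimum at ωB97M-V/def2-TZVP//B3LYP-D3(BJ)/def2-SVP in the gas phase for the 4-methoxyphenyl member, 13.7 kcal/mol, is lower than that for the trifluoromethyl member, 14.8 kcal/mol. That leaves tert-butyl, and the lowest barrier in electronic energy above the reactant at its lowest located minimum at ωB97M-V/def2-TZVP//B3LYP-D3(BJ)/def2-SVP in the gas phase in the series is 12.3 kcal/mol, for the tert-butyl member. Across the twelve I get a range of 2.5 kcal/mol between the lowest and the highest value of the barrier in electronic energy above the reactant at its lowest located minimum at ωB97M-V/def2-TZVP//B3LYP-D3(BJ)/def2-SVP in the gas phase in the series.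

Now the bonds themselves. The charges are IAO charges and the bond orders are of Wiberg's kind, in the IAO basis, at B3LYP-D3(BJ)/def2-SVP. How far has N8-N2 come at the transition state? The transition state is early in all twelve members. For tert-butyl and trifluoromethyl, N8-N2 stands at 21% of its change in bond order at the transition state of the tert-butyl member, and N8-N2 stands at 24% of its change in bond order at the transition state of the trifluoromethyl member. I check two ring members as well: N8-N2 stands at 23% of its change in bond order at the transition state of the 4-methoxyphenyl member, and N8-N2 stands at 23% of its change in bond order at the transition state of the 4-nitrophenyl member.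

What charges do N8 and N2 carry at that point, member by member? I read a charge of -0.26 e on N8 at the transition state of the tert-butyl member beside a charge of -0.09 e on N2. Next to those I put a charge of -0.23 e on N8 at the transition state of the trifluoromethyl member and a charge of -0.05 e on N2. Then come a charge of -0.24 e on N8 at the transition state of the 4-nitrophenyl member and a charge of -0.07 e on N2.

Now the reaction energies, group by group as I sorted them. The pair outside the rings gives a reaction energy for the tert-butyl member of -26.8 kcal/mol in electronic energy between the separate, relaxed molecules of the two sides at ωB97M-V/def2-TZVP//B3LYP-D3(BJ)/def2-SVP in the gas phase and a reaction energy for the trifluoromethyl member of -21.9 kcal/mol in electronic energy between the separate, relaxed molecules of the two sides at ωB97M-V/def2-TZVP//B3LYP-D3(BJ)/def2-SVP in the gas phase. The methoxy and methyl rings give a reaction energy for the 4-methoxyphenyl member of -23.7 kcal/mol in electronic energy between the separate, relaxed molecules of the two sides at ωB97M-V/def2-TZVP//B3LYP-D3(BJ)/def2-SVP in the gas phase and a reaction energy for the 4-methylphenyl member of -23.6 kcal/mol in electronic energy between the separate, relaxed molecules of the two sides at ωB97M-V/def2-TZVP//B3LYP-D3(BJ)/def2-SVP in the gas phase. The rings with one halogen give a reaction energy for the 4-fluorophenyl member of -23.3 kcal/mol in electronic energy between the separate, relaxed molecules of the two sides at ωB97M-V/def2-TZVP//B3LYP-D3(BJ)/def2-SVP in the gas phase, a reaction energy for the 4-chlorophenyl member of -23.2 kcal/mol in electronic energy between the separate, relaxed molecules of the two sides at ωB97M-V/def2-TZVP//B3LYP-D3(BJ)/def2-SVP in the gas phase and a reaction energy for the 4-bromophenyl member of -23.2 kcal/mol in electronic energy between the separate, relaxed molecules of the two sides at ωB97M-V/def2-TZVP//B3LYP-D3(BJ)/def2-SVP in the gas phase. The two rings I set apart give a reaction energy for the 3,5-difluorophenyl member of -23.0 kcal/mol in electronic energy between the separate, relaxed molecules of the two sides at ωB97M-V/def2-TZVP//B3LYP-D3(BJ)/def2-SVP in the gas phase and a reaction energy for the 4-pyridyl member of -23.1 kcal/mol in electronic energy between the separate, relaxed molecules of the two sides at ωB97M-V/def2-TZVP//B3LYP-D3(BJ)/def2-SVP in the gas phase. The acetyl, cyano and nitro rings give a reaction energy for the 4-acetylphenyl member of -23.4 kcal/mol in electronic energy between the separate, relaxed molecules of the two sides at ωB97M-V/def2-TZVP//B3LYP-D3(BJ)/def2-SVP in the gas phase, a reaction energy for the 4-cyanophenyl member of -22.9 kcal/mol in electronic energy between the separate, relaxed molecules of the two sides at ωB97M-V/def2-TZVP//B3LYP-D3(BJ)/def2-SVP in the gas phase and a reaction energy for the 4-nitrophenyl member of -22.8 kcal/mol in electronic energy between the separate, relaxed molecules of the two sides at ωB97M-V/def2-TZVP//B3LYP-D3(BJ)/def2-SVP in the gas phase.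

Does the reaction energy go along with the barrier here?

Among the twelve members, in every pair that differs in both, the lower barrier in electronic energy above the reactant at its lowest located minimum at ωB97M-V/def2-TZVP//B3LYP-D3(BJ)/def2-SVP in the gas phase goes with the lower reaction energy between the separate, relaxed molecules of the two sides.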